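`CC[N:7]=[N+:8]=[N-:2].N#Cc1cccc([C:9]#[CH:4])c1`

An ethyl group sits on N7 and a meta-cyanophenyl ring sits on C9 in the reaction as drawn: `CC[N:7]=[N+:8]=[N-:2].N#Cc1cccc([C:9]#[CH:4])c1>>CC[n:7]1[n:8][n:2][cH:4][c:9]1-c1cccc(C#N)c1`. The step drawn here, read from left to right, is a 1,3-dipolar cycloaddition of an azide to an alkyne.

What are the two molecules? The azide is a chain of three nitrogens. N7 carries the ethyl group through its methylene end, N8 in the middle carries a formal positive charge, and N2 at the outer end carries a formal negative charge. N7-N8 and N8-N2 are both drawn as double bonds.

The alkyne partner is a benzene ring with a cyano group and, meta to it, the triple bond C9-C4. C9 is the alkyne carbon joined to the benzene ring. C4 is the terminal alkyne carbon and carries one hydrogen.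

Which atoms join? Two bonds form, N7-C9 and N2-C4. Each joins an end of the azide chain to an end of the triple bond: the ethyl-bearing nitrogen to the aryl-bearing carbon, and the bare nitrogen to the carbon with the hydrogen.

What does the product look like? It holds a five-membered triazole ring, running N7, N8, N2, C4, C9 and back to N7. The ethyl group and the aryl group stand on neighbouring ring atoms. C9-C4 is now a ring bond and no triple bond, and the product is drawn with no formal charges.

A barrier is counted from the separated molecules; the level is B3LYP-D3(BJ)/def2-SVP throughout, and the kind of energy is electronic; the geometries are those optimised in the gas phase, and a solvent model enters by single-point energies on them. For this step the calculation gives a barrier of 14.5 kcal/mol in a conductor-like polarizable continuum model of acetonitrile and of 13.7 kcal/mol in the SMD (solvation model based on density) continuum model of acetonitrile, and the shift is -0.8 kcal/mol. In the class as counted, 465 steps, eight of ten shifts lie from -1.3 kcal/mol to -0.8 kcal/mol, around a median of -1.1 kcal/mol; this step is one of the counted; it lies at the upper edge of that span. Should a further step of the class come up, the barrier in the conductor-like model of acetonitrile less 1.1 kcal/mol serves as the estimate of the one in the SMD model of acetonitrile; the margin that goes with the estimate is 0.3 kcal/mol, the span's greatest distance from the median; no error of a continuum model is in that margin, only the spread of the shift. Taking this step as the case, 14.5 kcal/mol less 1.1 kcal/mol is 13.4 kcal/mol; computed in the SMD model of acetonitrile, the barrier is 13.7 kcal/mol; the gap, 0.3 kcal/mol, lies inside the margin; without the 1.1 kcal/mol of the rule the gap is 0.8 kcal/mol.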